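On seeing `CCOC(=O)/[CH:8]=[CH:1]/[CH2:7][CH2:9]/[CH:5]=[CH:2]/C` beside `CCOC(=O)[C@H:8]([C@@H:2](C)[CH:5]=[CH2:9])[CH:1]=[CH2:7]`, the forecaster thought of a rearrangement in which everything moves at once. What the drawn structures fix can be read off plainly. C2-C8 forms. C9-C7 breaks. C5-C9 and C7-C1 rise to double bonds, while C2-C5 and C1-C8 drop to single bonds. The six reacting carbons make a ring of six atoms at the transition state, in a chair, with the ester group s-cis.

What has to be known beyond that? The two partial bond lengths, the position of the transition state, and the height of the barrier. The forecaster reasoned that the ester group on C8 and the methyl group on C2 should support allyl-like character. Both partial bonds were therefore expected to be somewhat long. The forecaster argued that the ester group would give up its conjugation with the alkene on the way to the product, so the product should lie somewhat above the reactant. That bias was expected to push the saddle point toward the product, and the forming bond was guessed to be the shorter of the two. The forecaster concluded that the transition state would be central. For the barrier, the forecaster reasoned that the substituents at the termini should help while the lost conjugation should cost, so that the value would stay close to that of the unsubstituted parent.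

How long is the new bond at the saddle point? The optimised structure has C2-C8 at 2.16 Å at the transition state, and the forecast of 2.10 Å for C2-C8 was 0.06 Å too short, which counts as a hit. And the bond that is given up? It starts with C9-C7 at 1.55 Å at the reactant end of the path. At the saddle point the geometry shows C9-C7 at 2.24 Å at the transition state. On this second distance, the forecast of 2.22 Å for C9-C7 was 0.02 Å too short, which counts as a hit.

Lengths alone do not say how far the bonding has changed, and that question needs bond orders. A convention comes with them: charges are IAO charges and bond orders are Wiberg bond orders in the IAO basis, at B3LYP-D3(BJ)/def2-SVP. The calculation finds that C2-C8 stands at 44% of its change in bond order at the transition state, and that C9-C7 stands at 64% of its change in bond order. For the pair, the two forming and breaking bonds have made 54% of their change in bond order on average. Regarding where the saddle point lies, the blind forecast that the transition state would be central holds: this is a central transition state.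

How high is the climb? A convention is needed here as well: energies are given in electronic energy at ωB97M-V/def2-TZVP//B3LYP-D3(BJ)/def2-SVP in the gas phase, unless something else is named, and a barrier is counted from the minimum at the reactant end of the path. Between the two minima stands a reaction energy in electronic energy between the minima at the two ends of the path at ωB97M-V/def2-TZVP//B3LYP-D3(BJ)/def2-SVP in the gas phase that comes to 4.5 kcal/mol. Does the choice of functional matter on this fixed geometry? One functional returns a barrier of 36.3 kcal/mol in electronic energy above the minimum at the reactant end of the path at M06-2X/def2-TZVP//B3LYP-D3(BJ)/def2-SVP in the gas phase. The reference treatment yields a barrier of 38.5 kcal/mol in electronic energy above the minimum at the reactant end of the path at ωB97M-V/def2-TZVP//B3LYP-D3(BJ)/def2-SVP in the gas phase. The blind forecast of 32.0 kcal/mol for the barrier in electronic energy above the minimum at the reactant end of the path at ωB97M-V/def2-TZVP//B3LYP-D3(BJ)/def2-SVP in the gas phase was 6.5 kcal/mol too low.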